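A: The forecaster could see the structures, the bonds that change, the level and the medium, and it could see no number from the calculation. The step as drawn is `C(c1cc(/C=C/c2cccs2)cc([c:8]1[O-:5])C(C)C)(C)C.[CH2:6]([Br:2])c1ccc(F)cc1>>CC(c1[c:8](c(cc(/C=C/c2sccc2)c1)C(C)C)[O:5][CH2:6]c1ccc(F)cc1)C.[Br-:2]`

B: What can be read off that drawing?

A: O5 carries the negative charge and is bonded to ring carbon C8. The two ring carbons next to C8 each bear an isopropyl group, and a vinyl bridge at the ring position opposite C8 joins the thienyl group. C6 is the methylene carbon of the fluorobenzyl bromide, with Br2 on it and fluorine at the opposite ring position. O5-C6 forms and C6-Br2 breaks. The drawing shows a displacement of halide from an alkyl halide by an aryloxide.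

B: What did the forecaster make of the substrate?

A: The forecaster reasoned that the charge would spread into the ring and out to the thienyl group. It expected that to make O5 less reactive than a simple alkoxide. It also expected the two isopropyl groups to hinder the attack and raise the barrier.

B: And the other partner?

A: The forecaster thought the aryl ring at C6 would help at the saddle point. It expected bromide to be a good leaving group and the reaction to be clearly exothermic. The forecaster inferred a somewhat early transition state, with C6-Br2 moderately stretched and O5-C6 long. It reasoned that the free energy correction should add little to the electronic barrier.

B: Now the calculation. What stands behind its numbers?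

A: Behind the coordinates and energies stands OrbMol v2 (a neural network potential). Counting starts at the two partners' complex, in gas-phase free energy (298 K and 1 atm, Grimme's treatment of low modes), unless noted.

B: How high is the step?

A: The calculation puts it at a 14.1 kcal/mol barrier. The blind guess of 11.0 kcal/mol for the barrier came out 3.1 kcal/mol too low. One initial conformer stands behind the barrier.

B: What do the bonds look like at the saddle point?

A: Charges and Wiberg bond orders are those of GFN2-xTB. The optimised structure has O5-C6 with a bond order of 0.27 at the transition state, C6-Br2 with a bond order of 0.48 and C8-O5 with a bond order of 1.33.

B: And the charge on the two partners?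

A: The substrate has given up charge at the saddle point, and the fluorobenzyl bromide has taken up charge at the saddle point.

B: What are the distances for O5-C6?

A: The computed geometries give an O5-C6 distance of 1.45 Å at the path's end and an O5-C6 distance of 2.10 Å in the transition state. The forecast of 2.02 Å for O5-C6 was 0.08 Å too short.

B: And for C6-Br2?

A: Here the geometries give a C6-Br2 length of 1.98 Å at the reactant end and a C6-Br2 distance of 2.46 Å in the transition structure. The guess of 2.33 Å for C6-Br2 was 0.13 Å too short. The potential was built to copy ωB97M-V with def2-TZVPD.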